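`C[S:1][O:6][C@@H:9](C)[C:3]#[C:8]C1CCC1`

Look first at what sits on the reacting atoms. S1 carries a methyl group and is bonded to O6. O6 is bonded in turn to C9, a carbon that bears a methyl group and one hydrogen. C9 is joined to C3, and C3 is tied to C8 by a triple bond. What does C8 carry? A cyclobutyl ring, four carbons as drawn. Now put the two sides next to each other: `C[S:1][O:6][C@@H:9](C)[C:3]#[C:8]C1CCC1>>C[S@:1](=[O:6])[C:8](C1CCC1)=[C:3]=[CH:9]C`.

You can read the changes straight off the drawing. C8-S1 forms and C9-O6 breaks. What becomes of the other bonds? O6-S1 rises to a double bond, C3-C9 rises to a double bond, and the triple bond C8-C3 becomes a double bond in the product. The step drawn here, read from left to right, is a [2,3]-sigmatropic rearrangement of a propargylic sulfenate to an allenyl sulfoxide.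

What shape do the reacting atoms take on the way? At the saddle point, S1, O6, C9, C3 and C8 form a ring of five atoms. That saddle point and the minima on both sides were optimised at B3LYP-D3(BJ)/def2-SVP, and every other level you meet here is a single point on those geometries.

Two questions are open for you. How far does the barrier differ from level to level for this one saddle point? And which sign does the reaction energy carry at each level? What follows is electronic energy at B3LYP-D3(BJ)/def2-SVP in the gas phase, with each barrier counted from the reactant at its lowest located minimum, wherever nothing else is named.

Start with the shifts. First take the same functional with another basis set: with B3LYP-D3(BJ)/def2-SVP as the reference, B3LYP-D3(BJ)/def2-TZVP//B3LYP-D3(BJ)/def2-SVP gives a barrier, counted from the reactant at its lowest located minimum, that is 6.0 kcal/mol lower, in electronic energy in the gas phase. Now change both, to another functional and another basis set. With B3LYP-D3(BJ)/def2-SVP as the reference, M06-2X/6-31G(d)//B3LYP-D3(BJ)/def2-SVP gives a barrier, counted from the reactant at its lowest located minimum, that is 7.8 kcal/mol higher, in electronic energy in the gas phase. And a third functional with a third basis set? With B3LYP-D3(BJ)/def2-SVP as the reference, ωB97X-D/6-311+G(d,p)//B3LYP-D3(BJ)/def2-SVP gives a barrier, counted from the reactant at its lowest located minimum, that is 4.2 kcal/mol higher, in electronic energy in the gas phase.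

Which barriers does that leave you with? In the same order of levels, the barrier in electronic energy above the reactant at its lowest located minimum in the gas phase, always with the saddle point and the minima on both sides as optimised at B3LYP-D3(BJ)/def2-SVP, comes to 20.7 kcal/mol at B3LYP-D3(BJ)/def2-SVP, 14.7 kcal/mol at B3LYP-D3(BJ)/def2-TZVP, 28.5 kcal/mol at M06-2X/6-31G(d) and 24.9 kcal/mol at ωB97X-D/6-311+G(d,p).

Now the other end of the path, where you should watch the sign on each number. The step starts from a 5.8 kcal/mol reaction energy in electronic energy between the reactant and the product, each at its lowest located minimum at B3LYP-D3(BJ)/def2-SVP in the gas phase. Next in the line stands a -6.2 kcal/mol reaction energy in electronic energy between the reactant and the product, each at its lowest located minimum at B3LYP-D3(BJ)/def2-TZVP//B3LYP-D3(BJ)/def2-SVP in the gas phase. Then you have a 9.9 kcal/mol reaction energy in electronic energy between the reactant and the product, each at its lowest located minimum at M06-2X/6-31G(d)//B3LYP-D3(BJ)/def2-SVP in the gas phase. The line closes with a 4.1 kcal/mol reaction energy in electronic energy between the reactant and the product, each at its lowest located minimum at ωB97X-D/6-311+G(d,p)//B3LYP-D3(BJ)/def2-SVP in the gas phase. Outside that comparison, ωB97M-V/def2-TZVP, which benchmarks usually find more accurate, gives this step a barrier of 22.0 kcal/mol and a reaction energy of -2.1 kcal/mol on the same geometries. Whether the step is uphill or downhill therefore depends on the level. By experiment this kind of rearrangement runs downhill, even where a calculation makes it uphill: in solution, propargylic sulfenates as a rule turn wholly into the allenyl sulfoxides.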